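Let us put the step on the board, `[CH:9]#[N+:6][CH2-:2].COC(C[C:3]#[CH:7])OC>>COC(C[C:3]1=[CH:7][CH2:2][N:6]=[CH:9]1)OC`, and start with the bonds that have to be made: C9-C3 and C2-C7, two new bonds, each joining carbon to carbon. As drawn, from left to right, this step is a 1,3-dipolar cycloaddition of a nitrile ylide to an alkyne. On the left, N6 bears the formal positive charge and C2 the formal negative charge, while C9 is the carbon with one hydrogen, attached to N6. In the partner, C7 is the terminal carbon with its hydrogen, and C3 carries a methylene group leading to the carbon with the two methoxy groups. Now we read across the arrow. C3 and C7 stay bonded to each other, and C3-C7 is drawn triple on the left and double on the right, as is N6-C9. A five-membered ring of C3, C7, C2, N6 and C9 closes, the product carries no formal charges, and the side chain stands on C3 of that ring.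

What do we want to know? How high is the saddle point between these two sides? How far does that number differ from level to level, and what becomes of the reaction energy?

All of our structures come from one optimisation: the saddle point and the minima on both sides are optimised at B3LYP-D3(BJ)/def2-SVP, and every other level we take up is a single point on those structures. For the energies, what follows is electronic energy at B3LYP-D3(BJ)/def2-SVP in the gas phase, with each barrier counted from the separated molecules, wherever nothing else is named. To reach the saddle point, the two molecules face a 7.0 kcal/mol barrier in electronic energy above the separated molecules at B3LYP-D3(BJ)/def2-SVP in the gas phase. Between the two ends of the step, the calculation finds a -93.2 kcal/mol reaction energy in electronic energy between the separate, relaxed molecules of the two sides at B3LYP-D3(BJ)/def2-SVP in the gas phase.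

Now the structures stay as they are and the level changes. We begin with PBE0-D3(BJ)/def2-TZVP. Here the saddle point stands at a 6.8 kcal/mol barrier in electronic energy above the separated molecules at PBE0-D3(BJ)/def2-TZVP//B3LYP-D3(BJ)/def2-SVP in the gas phase. For the two ends of the step we have a -99.3 kcal/mol reaction energy in electronic energy between the separate, relaxed molecules of the two sides at PBE0-D3(BJ)/def2-TZVP//B3LYP-D3(BJ)/def2-SVP in the gas phase. Set beside the starting level, with B3LYP-D3(BJ)/def2-SVP as the reference, PBE0-D3(BJ)/def2-TZVP//B3LYP-D3(BJ)/def2-SVP moves the barrier, counted from the separated molecules, by no more than 0.2 kcal/mol, in electronic energy in the gas phase: the two values count as about the same.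

Three levels remain, and we take them one basis set after another, beginning with ωB97X-D/def2-SVP. The saddle point now comes out at a 9.2 kcal/mol barrier in electronic energy above the separated molecules at ωB97X-D/def2-SVP//B3LYP-D3(BJ)/def2-SVP in the gas phase. The two ends of the step are separated by a -100.8 kcal/mol reaction energy in electronic energy between the separate, relaxed molecules of the two sides at ωB97X-D/def2-SVP//B3LYP-D3(BJ)/def2-SVP in the gas phase. On the shift, with B3LYP-D3(BJ)/def2-SVP as the reference, ωB97X-D/def2-SVP//B3LYP-D3(BJ)/def2-SVP gives a barrier, counted from the separated molecules, that is 2.2 kcal/mol higher, in electronic energy in the gas phase.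

What about ωB97X-D/6-311+G(d,p)? The saddle point stands at a 9.6 kcal/mol barrier in electronic energy above the separated molecules at ωB97X-D/6-311+G(d,p)//B3LYP-D3(BJ)/def2-SVP in the gas phase. The whole step comes to a -96.8 kcal/mol reaction energy in electronic energy between the separate, relaxed molecules of the two sides at ωB97X-D/6-311+G(d,p)//B3LYP-D3(BJ)/def2-SVP in the gas phase. On the shift, with B3LYP-D3(BJ)/def2-SVP as the reference, ωB97X-D/6-311+G(d,p)//B3LYP-D3(BJ)/def2-SVP gives a barrier, counted from the separated molecules, that is 2.6 kcal/mol higher, in electronic energy in the gas phase.

That leaves ωB97X-D/def2-TZVP. Its single point places the saddle point at a 10.6 kcal/mol barrier in electronic energy above the separated molecules at ωB97X-D/def2-TZVP//B3LYP-D3(BJ)/def2-SVP in the gas phase. The whole step comes to a -95.1 kcal/mol reaction energy in electronic energy between the separate, relaxed molecules of the two sides at ωB97X-D/def2-TZVP//B3LYP-D3(BJ)/def2-SVP in the gas phase. On the shift, with B3LYP-D3(BJ)/def2-SVP as the reference, ωB97X-D/def2-TZVP//B3LYP-D3(BJ)/def2-SVP gives a barrier, counted from the separated molecules, that is 3.6 kcal/mol higher, in electronic energy in the gas phase.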